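Question: how high is the barrier of the shift `[H]/N=[CH:4]\[N+:1](=[C:7](C)C)[CH-:9]C>>[H]/N=[CH:4]\[CH:9](C)[N:1]=[C:7](C)C`, and how does the number move when the level of theory is changed on geometries kept as they are?

Start from the structures as drawn. In the reactant `[H]/N=[CH:4]\[N+:1](=[C:7](C)C)[CH-:9]C` the nitrogen N1 carries a formal positive charge and has three carbon neighbours. One is C7, which holds two methyl groups and is drawn with a double bond to N1. One is C9, which holds a methyl group, a hydrogen and the formal negative charge. One is C4, the carbon of an imine unit whose own nitrogen bears a hydrogen. In the product `[H]/N=[CH:4]\[CH:9](C)[N:1]=[C:7](C)C` both formal charges are gone. C4 now sits on C9, and N1 keeps only C9 and C7 as neighbours.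

Two bonds change as drawn. C9-C4 forms and C4-N1 breaks, so the imine carbon moves from the nitrogen to the neighbouring carbon. The atoms involved are N1, C9 and C4, and at the saddle point these reacting atoms form a ring of three atoms.

The saddle point and the minima on both sides of it were optimised at B3LYP-D3(BJ)/def2-SVP; every other level is a single point on those geometries. What does the climb cost at the level of the geometries? What does each of the other levels give for it? Which way, and by how much, does each of them move the number?

On the convention, what follows is electronic energy at B3LYP-D3(BJ)/def2-SVP in the gas phase wherever nothing else is named, with each barrier counted from the minimum at the reactant end of the path. For the climb the calculation gives a barrier of 21.4 kcal/mol in electronic energy above the minimum at the reactant end of the path at B3LYP-D3(BJ)/def2-SVP in the gas phase.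

Now the other levels, one functional after another. The calculation gives a barrier of 20.2 kcal/mol in electronic energy above the minimum at the reactant end of the path at B3LYP/def2-SVP//B3LYP-D3(BJ)/def2-SVP in the gas phase. Next comes a barrier of 19.3 kcal/mol in electronic energy above the minimum at the reactant end of the path at M06-2X/def2-TZVP//B3LYP-D3(BJ)/def2-SVP in the gas phase. The third single point gives a barrier of 19.7 kcal/mol in electronic energy above the minimum at the reactant end of the path at ωB97M-V/def2-TZVP//B3LYP-D3(BJ)/def2-SVP in the gas phase.

The reaction energies come next, in the same order. At the level of the geometries the calculation gives a reaction energy of -40.2 kcal/mol in electronic energy between the minima at the two ends of the path at B3LYP-D3(BJ)/def2-SVP in the gas phase. Then comes a reaction energy of -41.0 kcal/mol in electronic energy between the minima at the two ends of the path at B3LYP/def2-SVP//B3LYP-D3(BJ)/def2-SVP in the gas phase. The calculation then gives a reaction energy of -45.3 kcal/mol in electronic energy between the minima at the two ends of the path at M06-2X/def2-TZVP//B3LYP-D3(BJ)/def2-SVP in the gas phase. It closes the row with a reaction energy of -48.4 kcal/mol in electronic energy between the minima at the two ends of the path at ωB97M-V/def2-TZVP//B3LYP-D3(BJ)/def2-SVP in the gas phase.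

What remains are the shifts of the barrier against the level of the geometries. According to the calculation, going from B3LYP-D3(BJ)/def2-SVP to B3LYP/def2-SVP//B3LYP-D3(BJ)/def2-SVP, in electronic energy in the gas phase, lowers the barrier, counted from the minimum at the reactant end of the path, by 1.2 kcal/mol. Likewise, going from B3LYP-D3(BJ)/def2-SVP to M06-2X/def2-TZVP//B3LYP-D3(BJ)/def2-SVP, in electronic energy in the gas phase, lowers the barrier, counted from the minimum at the reactant end of the path, by 2.1 kcal/mol. Finally, going from B3LYP-D3(BJ)/def2-SVP to ωB97M-V/def2-TZVP//B3LYP-D3(BJ)/def2-SVP, in electronic energy in the gas phase, lowers the barrier, counted from the minimum at the reactant end of the path, by 1.7 kcal/mol.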